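`O=c1o[cH:4][cH:7][cH:6][c:8]1C(F)(F)F.COB(OC)[C:9]#[CH:3]>>COB(OC)[C:9]1=[CH:3][C@:8]2(C(F)(F)F)C(=O)O[C@H:4]1[CH:7]=[CH:6]2`

`O=c1o[cH:4][cH:7][cH:6][c:8]1Cl.COB(OC)[C:9]#[CH:3]>>COB(OC)[C:9]1=[CH:3][C@@:8]2(Cl)C(=O)O[C@@H:4]1[CH:7]=[CH:6]2`

Taken from left to right as drawn, each of the two reactions is a Diels-Alder reaction of a 2-pyrone with an alkyne.

The trifluoromethyl member carries a trifluoromethyl group on C8 of the pyrone, the chloro member a chlorine atom there, and that is the single change between them. On the left-hand side of each reaction stand two separate molecules: that pyrone and an alkyne, whose C9 carries a boron atom with two methoxy groups and whose C3 carries a hydrogen. On the right-hand side stands one bicyclic molecule, with C8 and C4 as its bridgeheads. It has two bonds that the left-hand side lacks, C8-C3 and C4-C9, and no link between two atoms is gone. Among the bonds present on both sides, the drawing changes four: the triple bond C3-C9 is a double bond on the right, C6-C7 rises to a double bond, and C8-C6 and C7-C4 each drop to a single bond. The changed group sits directly on an atom whose bonds change, and it does so on both sides. On the left, C8 is a ring carbon next to the carbonyl carbon. On the right, C8 holds the group, the carbonyl carbon, C6 and C3.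

Both reaction energies are defined alike: the difference between the separate, relaxed molecules of the two sides, with the left-hand side subtracted; neither the kind of energy nor the medium changes: each number is an electronic reaction energy in the gas phase; a difference of 1.0 kcal/mol or less is too close to call; above that, the lower reaction energy is the more negative or less positive one; at neither level is a structure relaxed again: reactants and products stand as optimised at B3LYP-D3(BJ)/def2-SVP.

At B3LYP-D3(BJ)/def2-SVP, -34.7 kcal/mol is computed as the reaction energy of the trifluoromethyl member, -32.8 kcal/mol as that of the chloro member; the difference comes to 1.9 kcal/mol, and the lower value belongs to the trifluoromethyl member.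

At B3LYP-D3(BJ)/def2-TZVP the trifluoromethyl member shows a reaction energy of -27.3 kcal/mol, the chloro member one of -26.0 kcal/mol; the two differ by 1.3 kcal/mol, with the trifluoromethyl member the lower.

The chloro member's reaction energy less the trifluoromethyl member's equals the energy of an exchange on paper, in which the chloro member's reaction runs forwards and the trifluoromethyl member's backwards.

The trifluoromethyl member's reaction energy shifts by +7.4 kcal/mol between B3LYP-D3(BJ)/def2-SVP and B3LYP-D3(BJ)/def2-TZVP; the chloro member's shifts by +6.8 kcal/mol; the difference reads +1.9 kcal/mol at B3LYP-D3(BJ)/def2-SVP and +1.3 kcal/mol at B3LYP-D3(BJ)/def2-TZVP and so changes by 0.6 kcal/mol.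

For 550 counted pairs from 320 reactions of the class, this change of level shifts a reaction energy by 7.0 kcal/mol and the difference within a pair by 0.6 kcal/mol, median sizes; in eight pairs out of ten the difference changes by at most 1.0 kcal/mol; for the 430 pairs that can be ranked at B3LYP-D3(BJ)/def2-SVP, the ranking at B3LYP-D3(BJ)/def2-TZVP is the same in 391, reversed in none and too close to call in 39; this pair was itself counted for the class.

On a further pair from this class, the difference at B3LYP-D3(BJ)/def2-SVP is kept as the estimate at B3LYP-D3(BJ)/def2-TZVP, with 1.0 kcal/mol either way covering eight cases out of ten; of the 430 ranked pairs the ranking survives in 391; for a single reaction energy the median shift is 7.0 kcal/mol: at least twice a difference's 0.6 kcal/mol; the accuracy of either level is not what these counts test.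

This pair's own difference changes by 0.6 kcal/mol between the two settings, within the rule's 1.0 kcal/mol; the ranking is the same both times: the trifluoromethyl member lies lower at B3LYP-D3(BJ)/def2-SVP and at B3LYP-D3(BJ)/def2-TZVP.

How often such an estimate holds was counted on some computed cases of the class; for further cases it may hold less often.

With the geometries unchanged, a better level, ωB97M-V/def2-TZVP, gives reaction energies of -36.5 kcal/mol for the trifluoromethyl member and -34.9 kcal/mol for the chloro member.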